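Start with what hangs on the reacting atoms. Here is one of the two substrates, a formate ester, going to its products: `COC(=O)c1ccc([CH2:9][CH2:1][O:6][CH:8]=[O:2])cc1>>COC(=O)c1ccc([CH:9]=[CH2:1])cc1.[O:6]=[CH:8][OH:2]`. C9 carries the aryl ring and H9, C1 beside it carries O6, and O6 leads through C8 to the carbonyl oxygen O2. The H9-O2 bond forms, H9-C9 breaks and C1-O6 breaks. C9-C1 rises to a double bond, O6-C8 rises to a double bond, and C8-O2 drops to a single bond. The reacting atoms form a ring of six atoms at the transition state.

The other substrate is `[O:2]=[CH:8][O:6][CH2:1][CH2:9]c1ccccc1F`. Its chain is the same, with C9, C1, O6, C8 and O2 in the same places. The one change is the group on C9: 4-(methoxycarbonyl)phenyl in one member, 2-fluorophenyl in the other. That group sits directly on an atom that loses a bond. The ester group stands para to the ring carbon joined to C9, and the fluorine stands ortho to that carbon.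

The forecaster pictured H9 leaving with some proton character. It reasoned that C9 would then carry a share of negative charge. The forecaster expected the para ester group to take up that charge through the ring. The forecaster judged that the ortho fluorine would do little for C9. The forecaster expected the para ester member to have the lower barrier, and it guessed a figure for the gap.

What follows is electronic energy at ωB97M-V/def2-TZVP on geometries from B3LYP-D3(BJ)/def2-SVP in the gas phase wherever nothing else is named, with each barrier counted from the reactant at its lowest located minimum. Now the two barriers. The blind forecast that the 4-(methoxycarbonyl)phenyl member would have the lower barrier holds: the barrier in electronic energy above the reactant at its lowest located minimum at ωB97M-V/def2-TZVP//B3LYP-D3(BJ)/def2-SVP in the gas phase for the 2-fluorophenyl member, 51.3 kcal/mol, is higher than that for the 4-(methoxycarbonyl)phenyl member, 49.8 kcal/mol. On the gap between them, the blind forecast of 1.2 kcal/mol for the gap by which the 4-(methoxycarbonyl)phenyl member would lie below the other, both barriers taken in electronic energy above the reactant at its lowest located minimum at ωB97M-V/def2-TZVP//B3LYP-D3(BJ)/def2-SVP in the gas phase, came out 0.3 kcal/mol too small, which counts as a hit. In the calculation, the barrier in electronic energy above the reactant at its lowest located minimum at ωB97M-V/def2-TZVP//B3LYP-D3(BJ)/def2-SVP in the gas phase of the 2-fluorophenyl member lies 1.5 kcal/mol above that of the 4-(methoxycarbonyl)phenyl member.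

Now each transition state, bond by bond. By bond order is meant the Wiberg bond order in the IAO basis, by charge the IAO charge, at B3LYP-D3(BJ)/def2-SVP. The group stands on C9. The bond to ask about then is H9-C9, set against the other bond that breaks, C1-O6. H9-C9 and C1-O6 are about equally far along at the transition state of the 2-fluorophenyl member. The oxygen end of the ring is the next thing to check: C1-O6 against H9-O2. At the transition state of the 2-fluorophenyl member, C1-O6 and H9-O2 are about equally far along, and C1-O6 and H9-O2 are about equally far along at the transition state of the 4-(methoxycarbonyl)phenyl member. As for the place of the saddle point along the path, the transition state is central in both members. Across the reacting atoms and bonds, the two members are about the same in the mean share of their change in bond order that the three forming and breaking bonds have made, the charge on H9, the charge on C9, the charge on C1, the charge on O6, the charge on O2 and the synchronicity, all at the transition state.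

The step ends at formic acid, `O=CO`, and a substituted styrene, here `C=Cc1ccc(C(=O)OC)cc1`. For the two ends of the step, the reaction energy in electronic energy between the separate, relaxed molecules of the two sides at ωB97M-V/def2-TZVP//B3LYP-D3(BJ)/def2-SVP in the gas phase for the 4-(methoxycarbonyl)phenyl member, 16.2 kcal/mol, is lower than that for the 2-fluorophenyl member, 17.4 kcal/mol. The geometry calculation itself has it that the barrier in electronic energy above the reactant at its lowest located minimum at B3LYP-D3(BJ)/def2-SVP in the gas phase for the 4-(methoxycarbonyl)phenyl member, 45.1 kcal/mol, is lower than that for the 2-fluorophenyl member, 46.7 kcal/mol.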